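`CC(=O)C[N:3]1CCCC1.N#C[CH2:4][Br:2]`

Look at the two molecules before anything else. On the left you have a nitrogen, N3, inside a five-membered ring. It carries three carbons and no hydrogen: two belong to the ring, and the third is a methylene that leads on to a ketone. On the right you have C4, a methylene carbon that bears a cyano group and the bromine Br2. Here is the step as drawn: `CC(=O)C[N:3]1CCCC1.N#C[CH2:4][Br:2]>>CC(=O)C[N+:3]1([CH2:4]C#N)CCCC1.[Br-:2]`. What changes? N3-C4 forms and C4-Br2 breaks. N3 ends up with four carbons and a formal positive charge, and Br2 leaves as bromide. The step drawn here, read from left to right, is a Menshutkin reaction (an amine with an alkyl halide).

What might you expect from the structures alone, with no calculation at hand? The forecaster reasoned that the ring nitrogen should be a good nucleophile. It thought the ketone on the arm would temper that slightly. On the other partner, the forecaster expected the cyano group to stabilise the transition state and bromide to leave readily. The forecaster concluded that these features should ease the attack. And where should the step end? The forecaster reasoned that the new bond and the solvation of the two ions should roughly compensate for the broken bond and the separation of charge. It also thought the cyano group would destabilise the cationic nitrogen. The forecaster therefore expected an exothermic step.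

So how high is the climb? What follows is electronic energy at ωB97M-V/def2-TZVP on geometries from B3LYP-D3(BJ)/ma-def2-SVP (with p functions on hydrogen) in a conductor-like polarizable continuum model of acetonitrile wherever nothing else is named, with each barrier counted from the complex of the two partners; the geometries were optimised in that medium too. For the step drawn above, the calculation finds a barrier of 17.0 kcal/mol in electronic energy above the complex of the two partners at ωB97M-V/def2-TZVP//B3LYP-D3(BJ)/ma-def2-SVP (with p functions on hydrogen) in a conductor-like polarizable continuum model of acetonitrile. The blind forecast of 14.0 kcal/mol for the barrier in electronic energy above the complex of the two partners at ωB97M-V/def2-TZVP//B3LYP-D3(BJ)/ma-def2-SVP (with p functions on hydrogen) in a conductor-like polarizable continuum model of acetonitrile lies 3.0 kcal/mol under the calculated value.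

Now, is that the only number you may call the barrier? Keep the same saddle point and change the kind of energy, one term at a time. Zero-point energy is the vibrational energy that a molecule keeps even in its lowest vibrational state. With that term you arrive at a barrier of 17.3 kcal/mol in electronic energy with zero-point energy above the complex of the two partners at ωB97M-V/def2-TZVP//B3LYP-D3(BJ)/ma-def2-SVP (with p functions on hydrogen) in a conductor-like polarizable continuum model of acetonitrile. Enthalpy is the next stop on the way. Going from electronic energy to enthalpy at B3LYP-D3(BJ)/ma-def2-SVP (with p functions on hydrogen) in a conductor-like polarizable continuum model of acetonitrile moves the barrier, counted from the complex of the two partners, by 0.2 kcal/mol, which counts as about the same. What happens when you go on to free energy? With harmonic vibrations you reach a barrier of 18.9 kcal/mol in free energy (harmonic, 1 atm) above the complex of the two partners at ωB97M-V/def2-TZVP//B3LYP-D3(BJ)/ma-def2-SVP (with p functions on hydrogen) in a conductor-like polarizable continuum model of acetonitrile. And what about the low modes? Going from electronic energy to free energy (low modes after Grimme, 1 atm) at B3LYP-D3(BJ)/ma-def2-SVP (with p functions on hydrogen) in a conductor-like polarizable continuum model of acetonitrile raises the barrier, counted from the complex of the two partners, by 1.1 kcal/mol. The standard state is the last setting you can turn. The harmonic treatment then stands at a barrier of 18.9 kcal/mol in free energy (harmonic, 1 M) above the complex of the two partners at ωB97M-V/def2-TZVP//B3LYP-D3(BJ)/ma-def2-SVP (with p functions on hydrogen) in a conductor-like polarizable continuum model of acetonitrile. With low modes after Grimme you land on a barrier of 18.1 kcal/mol in free energy (low modes after Grimme, 1 M) above the complex of the two partners at ωB97M-V/def2-TZVP//B3LYP-D3(BJ)/ma-def2-SVP (with p functions on hydrogen) in a conductor-like polarizable continuum model of acetonitrile.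

So you have one saddle point and several honest ways of quoting it, and each time you should say which one you mean. Where does the step lead once the barrier is passed? The path ends with a -19.2 kcal/mol reaction energy in electronic energy between the minima at the two ends of the path at ωB97M-V/def2-TZVP//B3LYP-D3(BJ)/ma-def2-SVP (with p functions on hydrogen) in a conductor-like polarizable continuum model of acetonitrile. The geometry calculation gives a -20.5 kcal/mol reaction energy in electronic energy between the minima at the two ends of the path at B3LYP-D3(BJ)/ma-def2-SVP (with p functions on hydrogen) in a conductor-like polarizable continuum model of acetonitrile. The blind forecast of -7.0 kcal/mol for the reaction energy in electronic energy between the minima at the two ends of the path at ωB97M-V/def2-TZVP//B3LYP-D3(BJ)/ma-def2-SVP (with p functions on hydrogen) in a conductor-like polarizable continuum model of acetonitrile lies 12.2 kcal/mol over the calculated value.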